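A: Start from the ring in `C[C:5]1(C)[CH:8]=[CH:4][C:1](c2ccc(F)cc2)=[CH:2][S:7]1`. C5 is saturated, carries two methyl groups and is bonded to S7. C1 carries a fluorophenyl group, and C2, the carbon on the other side of S7, carries a hydrogen.

B: And the step as drawn?

A: It reads `C[C:5]1(C)[CH:8]=[CH:4][C:1](c2ccc(F)cc2)=[CH:2][S:7]1>>C[C:5](C)=[CH:8]/[CH:4]=[C:1](/c1ccc(F)cc1)[CH:2]=[S:7]`.

A: As drawn, from left to right, this step is a six-electron ring opening of a 2H-thiopyran, in which the bond from sulfur to the saturated ring carbon breaks, to an open-chain thiocarbonyl compound with a cis middle double bond.

B: What changes in the drawing?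

A: S7-C5 breaks. S7-C2, C5-C8 and C4-C1 each rise to a double bond, while C8-C4 and C1-C2 each drop to a single bond.

B: Where do the geometries come from?

A: The saddle point and the minima on both sides were optimised at B3LYP-D3(BJ)/def2-SVP, and every other level is a single point on those geometries.

B: How high is the barrier at each level, and how far do the numbers differ?

A: Barriers are counted from the reactant at its lowest located minimum; unless something else is named they are given in electronic energy, in the gas phase, at B3LYP-D3(BJ)/def2-SVP. For the ring opening, the calculation arrives at a barrier of 23.9 kcal/mol at B3LYP-D3(BJ)/def2-SVP in the gas phase, in electronic energy, above the reactant at its lowest located minimum.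

B: And at B3LYP/def2-SVP?

A: That single point delivers a barrier of 23.7 kcal/mol at B3LYP/def2-SVP//B3LYP-D3(BJ)/def2-SVP in the gas phase, in electronic energy, above the reactant at its lowest located minimum.

B: What about B3LYP-D3(BJ)/6-31G(d)?

A: Here the step needs a barrier of 23.2 kcal/mol at B3LYP-D3(BJ)/6-31G(d)//B3LYP-D3(BJ)/def2-SVP in the gas phase, in electronic energy, above the reactant at its lowest located minimum.

B: Now ωB97X-D/def2-SVP.

A: This one yields a barrier of 29.8 kcal/mol at ωB97X-D/def2-SVP//B3LYP-D3(BJ)/def2-SVP in the gas phase, in electronic energy, above the reactant at its lowest located minimum.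

B: And ωB97X-D/6-311+G(d,p)?

A: Its single point returns a barrier of 29.3 kcal/mol at ωB97X-D/6-311+G(d,p)//B3LYP-D3(BJ)/def2-SVP in the gas phase, in electronic energy, above the reactant at its lowest located minimum.

B: What separates the two ends of the step?

A: The open-chain product stands at a 13.1 kcal/mol reaction energy at B3LYP-D3(BJ)/def2-SVP in the gas phase, in electronic energy, between the reactant and the product, each at its lowest located minimum. Next comes a 9.7 kcal/mol reaction energy at B3LYP/def2-SVP//B3LYP-D3(BJ)/def2-SVP in the gas phase, in electronic energy, between the reactant and the product, each at its lowest located minimum. The third single point brings an 11.7 kcal/mol reaction energy at B3LYP-D3(BJ)/6-31G(d)//B3LYP-D3(BJ)/def2-SVP in the gas phase, in electronic energy, between the reactant and the product, each at its lowest located minimum. Then comes a 17.3 kcal/mol reaction energy at ωB97X-D/def2-SVP//B3LYP-D3(BJ)/def2-SVP in the gas phase, in electronic energy, between the reactant and the product, each at its lowest located minimum. The fifth entry is a 16.4 kcal/mol reaction energy at ωB97X-D/6-311+G(d,p)//B3LYP-D3(BJ)/def2-SVP in the gas phase, in electronic energy, between the reactant and the product, each at its lowest located minimum.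

B: Back to the barrier: how far does each level stand from the geometry's own, in the same order?

A: From B3LYP-D3(BJ)/def2-SVP to B3LYP/def2-SVP//B3LYP-D3(BJ)/def2-SVP the barrier, counted from the reactant at its lowest located minimum, moves by 0.2 kcal/mol, which counts as about the same; both barriers are in electronic energy in the gas phase.

B: The next one?

A: From B3LYP-D3(BJ)/def2-SVP to B3LYP-D3(BJ)/6-31G(d)//B3LYP-D3(BJ)/def2-SVP the barrier, counted from the reactant at its lowest located minimum, moves by 0.7 kcal/mol, which counts as about the same; both barriers are in electronic energy in the gas phase.

B: And the remaining two?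

A: From B3LYP-D3(BJ)/def2-SVP to ωB97X-D/def2-SVP//B3LYP-D3(BJ)/def2-SVP the barrier, counted from the reactant at its lowest located minimum, rises by 5.9 kcal/mol; both barriers are in electronic energy in the gas phase. From B3LYP-D3(BJ)/def2-SVP to ωB97X-D/6-311+G(d,p)//B3LYP-D3(BJ)/def2-SVP the barrier, counted from the reactant at its lowest located minimum, rises by 5.4 kcal/mol; both barriers are in electronic energy in the gas phase.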